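Drawn as `C=[CH:9][NH:8]C.[H]/[N:1]=[CH:2]\C(=C)C>>C=C(C)[CH:2]([NH:1][CH:9]=C)[NH:8]C`, the reaction has a methyl group and a hydrogen on N8, a hydrogen and a methylene end on C9, a lone hydrogen on N1, and a hydrogen and an isopropenyl group on C2. This step is classed by the bonds that change in it: two carbon-nitrogen bonds form, a carbon-nitrogen bond breaks and a carbon-nitrogen double bond becomes a single bond; the other members are steps that start from two molecules, taken from a public data set and computed anew, that share this pattern. For the class it counts which bonds change and which of them share an atom, nothing else in the molecules; no member has more than 10 non-hydrogen atoms.

What are the two molecules? The first, `C=[CH:9][NH:8]C`, is a secondary enamine, in which N8 is the amine nitrogen and C9 is the carbon of the vinyl group that carries it. The second, `[H]/[N:1]=[CH:2]\C(=C)C`, is an imine with no carbon substituent on its nitrogen; C2-N1 is its carbon-nitrogen double bond, and the carbon-carbon double bond of the isopropenyl group stands directly next to C2.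

Which bonds change, and between which atoms? N8-C9 breaks, N8-C2 forms, N1-C9 forms, and C2-N1 drops to a single bond.

Which atoms make up the ring at the saddle point? N8, C2, N1 and C9 form a ring of four atoms there, with nitrogen and carbon alternating.

What is new in the product, `C=[CH:9][NH:1][CH:2]([NH:8]C)C(=C)C`? C2 now bears two singly bonded nitrogens, N1 and N8, and the vinyl group of C9 now stands on N1. The product is an aminal.

Measured from the separated molecules, the two barriers share one level, B3LYP-D3(BJ)/def2-SVP, which also gave geometries and harmonic frequencies; each gas counts as ideal, 1 atm, 298.15 K; in this class two molecules meet at the saddle point. Zero-point energy, thermal enthalpy and entropy all change on the way up; the first two changes, and minus the temperature times the third, make the electronic barrier a free energy of activation. For this step the calculation gives 53.7 kcal/mol in electronic energy and 67.3 kcal/mol in free energy: its correction is +13.6 kcal/mol. +13.4 kcal/mol is the entropy term by itself: where two molecules moved and turned freely, one unit does so at the saddle point, and the rest has become vibration. Counted over 102 of the class's steps, the correction has a median of +13.9 kcal/mol; the middle four fifths reach from +12.0 kcal/mol to +15.1 kcal/mol; the step told here lies inside that range. To estimate a further step of this class, add 13.9 kcal/mol to its electronic barrier and expect to be within 1.9 kcal/mol, as for at least four in five counted steps. Checked on this step itself: 67.6 kcal/mol from the rule, 67.3 kcal/mol from the calculation, a distance of 0.3 kcal/mol, inside the margin.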